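In `C[C:5]([CH:1]=[CH2:8])=[CH2:6].C[CH:9]=[S:2]>>C[C:5]1=[CH:1][CH2:8][S:2][C@@H:9](C)[CH2:6]1`, a methyl group sits on C5, the inner diene carbon next to C6, and a second methyl group sits on C9, beside a hydrogen.

The step drawn here, read from left to right, is a hetero-Diels-Alder reaction of a diene with a thiocarbonyl compound.

Which molecule brings which bonds? The diene `[CH2:8]=[CH:1][C:5](=[CH2:6])C` carries the double bonds C6-C5 and C1-C8, linked by the single bond C5-C1. The thiocarbonyl compound `C[CH:9]=[S:2]` carries the double bond C9-S2.

Which bonds change? The bond C6-C9 forms, and the bond C8-S2 forms. C6-C5 drops to a single bond, C1-C8 drops to a single bond, C9-S2 drops to a single bond, and C5-C1 rises to a double bond.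

What is new in the product? `C[C:5]1=[CH:1][CH2:8][S:2][C@@H:9](C)[CH2:6]1` is a six-membered ring holding one sulfur atom, and C9 is now a stereocentre.

Both barriers are electronic energies in the gas phase, counted from the separated molecules, on geometries from B3LYP-D3(BJ)/def2-SVP.

This step's barrier reads 5.1 kcal/mol at B3LYP-D3(BJ)/def2-SVP and 11.3 kcal/mol at ωB97M-V/def2-TZVP, a move by +6.2 kcal/mol. For that change the class's median is +6.1 kcal/mol over 148 steps computed alike; eight of ten lie between +3.9 kcal/mol and +7.2 kcal/mol; this step lies inside that span. The ωB97M-V/def2-TZVP barrier of a next step computed alike is estimated from its B3LYP-D3(BJ)/def2-SVP barrier by adding the class's median, and 2.2 kcal/mol is the allowance: eight of ten or more of the counted steps lay inside. On this step itself the barrier at B3LYP-D3(BJ)/def2-SVP lies 6.2 kcal/mol from the one at ωB97M-V/def2-TZVP; the median added brings it to 11.2 kcal/mol, 0.1 kcal/mol away: within the allowance. The 148 steps counted include this step.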